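In `N#C[C@H:5]1[C:2](=O)[CH:7]=[C:8]1c1ccccn1>>N#C/[CH:5]=[C:8](\c1ccccn1)[CH:7]=[C:2]=O`, which of the bonds C2-C5, C2-C7, C8-C5 and C7-C8 are made or broken, and what barrier does the calculation give for the step?

As drawn, from left to right, this step is an electrocyclic ring opening of a cyclobutenone to a vinylketene.

The bond to be broken is C2-C5, the ring bond between the carbonyl carbon C2 and the cyano-bearing carbon C5. No bond has to be made between atoms that stand apart in the reactant: the other three changes are changes of order along bonds already there. C2-C7 rises to a double bond. C8-C5 rises to a double bond. C7-C8 drops to a single bond.

The reactant is a four-membered cyclic ketone with one double bond in the ring. The ring runs through C2, C5, C8 and C7. C2 carries the carbonyl oxygen and no hydrogen. C5 is a stereocentre: it bears the cyano group and one hydrogen. C7 bears one hydrogen. C8 bears a pyridyl ring, joined through the pyridine carbon next to the ring nitrogen.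

In the product the ring is gone and the chain is open, with C2 and C5 as its two ends. C2 now bears its oxygen and a double bond to C7, which makes it the ketene carbon. C5 has lost its stereocentre and is now an alkene carbon, doubly bonded to C8 and still bearing the cyano group and its hydrogen. As drawn, the cyano group and the pyridyl ring stand cis across that new double bond.

On geometries from B3LYP-D3(BJ)/def2-SVP throughout: electronic energies in the gas phase, with barriers from the minimum at the reactant end of the path. From B3LYP-D3(BJ)/def2-SVP to B3LYP-D3(BJ)/def2-TZVP this step's barrier goes from 17.0 kcal/mol to 15.9 kcal/mol: by -1.1 kcal/mol. Of its class 91 steps are computed alike: for them that move has a median of -1.4 kcal/mol, and eight of ten lie between -1.9 kcal/mol and -1.1 kcal/mol: this step lies at the upper edge of that span. For a next step of this class computed alike: add the class's median to the barrier at B3LYP-D3(BJ)/def2-SVP and allow for 0.5 kcal/mol: so near the sum came to the barrier at B3LYP-D3(BJ)/def2-TZVP in eight of ten or more of these steps. This step's own sum, 15.6 kcal/mol, misses its barrier at B3LYP-D3(BJ)/def2-TZVP by 0.3 kcal/mol: within the allowance.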